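In the change `Clc1ccccc1[C:1]([O:6][CH2:2][C:3]#[CH:9])=[CH2:5]>>Clc1ccccc1[C:1](=[O:6])[CH2:5][CH:9]=[C:3]=[CH2:2]`, the bond to be made is C5-C9 and the bond to be broken is O6-C2. As drawn, from left to right, this step is a propargyl Claisen-type [3,3]-sigmatropic rearrangement to an allene.

In the reactant, C1 carries the ortho-chlorophenyl ring and O6, and it is double-bonded to the methylene end C5. O6 links C1 to the methylene carbon C2, C2 is joined to C3, and C3 is triply bonded to the terminal carbon C9, which bears one hydrogen. The two carbons that have to meet, C5 and C9, are separated by the chain C1, O6, C2, C3. In the product, C1 is a ketone carbon with O6 as its oxygen, C5 is a methylene bridge between C1 and C9, and C9, C3 and C2 make up the allene unit. O6 begins as the ether link between two carbons and ends bonded to C1 alone. The new framework runs C1, C5, C9, C3, C2 as an unbroken carbon chain. The drawing also demands further changes: C1-O6 rises to a double bond, C5-C1 drops to a single bond, C2-C3 rises to a double bond, and C3-C9 drops to a double bond. C2 and C5 keep two hydrogens each, C9 keeps its one, and the ring with its chlorine stands outside the bonds that change. The reacting atoms C5, C1, O6, C2, C3 and C9 form a ring of six atoms at the transition state.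

Energies and bond orders now come in. What follows is electronic energy at B3LYP-D3(BJ)/def2-SVP in the gas phase wherever nothing else is named, with each barrier counted from the minimum at the reactant end of the path. Bond orders are Wiberg bond orders in the IAO basis. Along the path, the atoms to look at are C5 with C9 and O6 with C2. 5% into the stretch of the path in which the bonds change, the electronic energy at B3LYP-D3(BJ)/def2-SVP in the gas phase stands at 13.3 kcal/mol above the minimum at the reactant end of the path; C5-C9 is 2.58 Å long (bond order 0.06), O6-C2 is 1.47 Å long (0.88).

Where on the path does the transition state lie? The transition state comes at 40% of the stretch of the path in which the bonds change. Judged by how far the bond changes have come at the transition state, 38% on average (under 40% early, over 60% late), the transition state is early; the per cent of the stretch says where it lies on the way, which is another measure.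

How high does the transition state stand? The calculation gives a barrier in electronic energy above the minimum at the reactant end of the path at B3LYP-D3(BJ)/def2-SVP in the gas phase that comes to 23.0 kcal/mol. Beside it stands a barrier in electronic energy above the minimum at the reactant end of the path at ωB97M-V/def2-TZVP//B3LYP-D3(BJ)/def2-SVP in the gas phase that comes to 28.3 kcal/mol.

Do C5-C9 and O6-C2 change together or one after the other? Along the path C5-C9 and O6-C2 change together. The path runs in one stage. C5-C9 is half changed at 46% of the stretch of the path in which the bonds change, and O6-C2 is half changed at 49% of that stretch.

On the product side of the transition state, the atoms to look at are again C5 with C9 and O6 with C2. 77% into the stretch of the path in which the bonds change, the electronic energy at B3LYP-D3(BJ)/def2-SVP in the gas phase stands at 1.2 kcal/mol above the minimum at the reactant end of the path; C5-C9 is 1.66 Å long (bond order 0.87), O6-C2 is 2.09 Å long (0.14). The point at 77% of that stretch is not the path's end: its energy stands 29.5 kcal/mol above the minimum at the product end of the path. The whole step carries a -28.3 kcal/mol reaction energy in electronic energy between the minima at the two ends of the path at B3LYP-D3(BJ)/def2-SVP in the gas phase.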